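`N#CCC1CC[C:6](=[O+:9][O-:2])CC1`

The reactant has a six-membered carbon ring with four methylene groups. One ring carbon bears a cyanomethyl group, and the ring carbon opposite it bears the reacting unit. That second ring carbon is C6: it carries no hydrogen, and its two ring neighbours are methylene groups. C6 is joined by a double bond to O9, which bears the formal positive charge. O9 is joined by a single bond to the terminal oxygen O2, which bears the formal negative charge, and O2 has O9 as its one neighbour. The chain C6, O9, O2 therefore has two ends that can meet. The reaction as drawn is `N#CCC1CC[C:6](=[O+:9][O-:2])CC1>>N#CCC1CC[C:6]2(CC1)[O:9][O:2]2`.

As drawn, from left to right, this step is a closure of a carbonyl oxide to a dioxirane.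

In the drawing, C6-O2 forms as the one new bond, so a ring closes, and C6-O9 drops to a single bond. The product has a three-membered ring of one carbon and two oxygen atoms, and the carbon of that ring is also a member of the six-membered carbon ring. Both formal charges are gone on the product side. The cyanomethyl group is drawn alike on both sides, at its place across the ring.

Energies and bond orders now come into play. By bond order is meant the Wiberg bond order in the IAO basis. Unless something else is named, an energy here is an electronic energy at B3LYP-D3(BJ)/def2-SVP in the gas phase and a barrier is counted from the minimum at the reactant end of the path.

Where does the transition state lie? The transition state comes at 2% of the stretch of the path in which the bonds change. The bond to look at there is C6-O2: at 2% of the stretch of the path in which the bonds change, the electronic energy at B3LYP-D3(BJ)/def2-SVP in the gas phase is 21.6 kcal/mol above the minimum at the reactant end of the path, with C6-O2 at 2.02 Å (bond order 0.35).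

How high is the barrier? The climb comes out as a barrier that comes to 21.6 kcal/mol above the minimum at the reactant end of the path, in electronic energy at B3LYP-D3(BJ)/def2-SVP in the gas phase. Beside it stands a barrier that comes to 18.9 kcal/mol above the minimum at the reactant end of the path, in electronic energy at ωB97M-V/def2-TZVP//B3LYP-D3(BJ)/def2-SVP in the gas phase.

How far has the bond change come at the transition state? Judged by how far the bond change has come at the transition state, 7% (under 40% early, over 60% late), the transition state is early; the per cent of the stretch says where it lies on the way, which is another measure.

Where on the way has C6-O2 made half of its change? C6-O2 has made half of its change by 40% of the stretch of the path in which the bonds change.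

Then the same pair of atoms, C6 and O2, once more: at 74% of the stretch of the path in which the bonds change, the electronic energy at B3LYP-D3(BJ)/def2-SVP in the gas phase is 0.7 kcal/mol below the minimum at the reactant end of the path, with C6-O2 at 1.60 Å (bond order 0.80). The point at 74% of that stretch is not the path's end: its energy stands 20.7 kcal/mol above the minimum at the product end of the path. The step has a reaction energy that comes to -21.4 kcal/mol between the minima at the two ends of the path, in electronic energy at B3LYP-D3(BJ)/def2-SVP in the gas phase.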